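`CS[C:8](=[S:1])[O:9][c:5]1ccc(F)cc1`

C5-S1 has to form and C5-O9 has to break in `CS[C:8](=[S:1])[O:9][c:5]1ccc(F)cc1>>CS[C:8]([S:1][c:5]1ccc(F)cc1)=[O:9]`. The step drawn here, read from left to right, is a 1,3 shift of an aryl group from oxygen to sulfur in O-aryl thiono compounds. Let us read the drawing slowly. C5 is a carbon of the aromatic ring, with fluorine para to it; it starts out bonded to O9 and ends up bonded to S1. C8 stands in the middle: it keeps its methylthio group, and both O9 and S1 stay attached to it. C8-S1 drops to a single bond, and O9-C8 rises to a double bond. So the aryl group has to leave one end of the unit made of O9, C8 and S1 and arrive at the other.

Does an intermediate lie along the way? The path has a single stage. What, then, does the transition state look like? The optimised structure has C5-S1 at 2.32 Å and C5-O9 at 1.87 Å at the transition state. For scale, we put beside these a C5-O9 distance of 1.39 Å at the reactant end of the path and a C5-S1 distance of 1.78 Å at the product end of the path.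

Before we talk about progress, a word on conventions: the charges are IAO charges and the bond orders are of Wiberg's kind, in the IAO basis, at B3LYP-D3(BJ)/def2-SVP. Which of the two bonds has come further? At the saddle point we read a C5-S1 bond order of 0.52 at the transition state beside a C5-O9 bond order of 0.42. C5-S1 has covered 51% of the way to its product bond order, and C5-O9 has covered 56% of the way to its product bond order. C5-O9 and C5-S1 are about equally far along at the transition state. The two forming and breaking bonds have made 53% of their change in bond order on average at the transition state, and this is a central transition state.

What happens to the charge on the two atoms exchanging the ring carbon? For O9 the calculation finds a charge of -0.29 e on O9 at the reactant end of the path and a charge of -0.37 e on O9 at the transition state. For S1 we have a charge of -0.15 e on S1 at the reactant end of the path and a charge of -0.05 e on S1 at the transition state.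

Now, how high is the pass? Unless something else is named, barriers are counted from the minimum at the reactant end of the path and given in electronic energy, in the gas phase, at ωB97M-V/def2-TZVP//B3LYP-D3(BJ)/def2-SVP. Crossing this saddle point costs a barrier of 42.9 kcal/mol at ωB97M-V/def2-TZVP//B3LYP-D3(BJ)/def2-SVP in the gas phase, in electronic energy, above the minimum at the reactant end of the path. And where does the step end? The calculation closes the path with a reaction energy of -15.4 kcal/mol at ωB97M-V/def2-TZVP//B3LYP-D3(BJ)/def2-SVP in the gas phase, in electronic energy, between the minima at the two ends of the path.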